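Start with what the drawing settles, and nothing beyond it: `Fc1c(F)c(F)c(-c2cccc([C:2]3=[CH:7][C:5](=[O:1])[C:3](=[O:10])[O:8]3)c2)c(F)c1F>>Fc1c(F)c(F)c(-c2cccc([C:2]([CH:7]=[C:5]=[O:1])=[O:8])c2)c(F)c1F.[C-:3]#[O+:10]`. The ring of the reactant has five atoms: C2, C7, C5, C3 and O8. C2 bears an aryl group, a benzene ring with a pentafluorophenyl ring in the meta position. C7 bears the one hydrogen. C5 and C3 sit side by side, each with a carbonyl oxygen, O1 on C5 and O10 on C3. C3 stands between O8 and C5, and these are the two bonds drawn as lost: O8-C3 breaks and C3-C5 breaks. C3 leaves with O10, and C3-O10 rises to a triple bond. What remains is an open chain, in which O8-C2 rises to a double bond, C7-C2 drops to a single bond and C5-C7 rises to a double bond. As drawn, from left to right, this step is a loss of carbon monoxide from a furan-2,3-dione to an alpha-oxoketene.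

The drawing stops there. How high is the barrier at this one saddle point, and how far does the number differ from level to level? A sceptic asks next where the geometries come from. The saddle point and the minima on both sides were optimised at B3LYP-D3(BJ)/def2-SVP, and each other level named here is a single point on those geometries. The level is B3LYP-D3(BJ)/def2-SVP in the gas phase and the energies are given in electronic energy, unless something else is named; a barrier is counted from the reactant at its lowest located minimum.

What does leaving the geometry's own level do to the barrier? Set against B3LYP-D3(BJ)/def2-SVP, B3LYP/6-31G(d)//B3LYP-D3(BJ)/def2-SVP moves the barrier, counted from the reactant at its lowest located minimum, by 0.7 kcal/mol, which counts as about the same, both in electronic energy in the gas phase. And the remaining level? Set against B3LYP-D3(BJ)/def2-SVP, ωB97X-D/def2-TZVP//B3LYP-D3(BJ)/def2-SVP raises the barrier, counted from the reactant at its lowest located minimum, by 1.8 kcal/mol, both in electronic energy in the gas phase.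

A shift is a difference, so what of the heights themselves? The step faces a barrier of 28.1 kcal/mol in electronic energy above the reactant at its lowest located minimum at B3LYP-D3(BJ)/def2-SVP in the gas phase. Next in the same order comes a barrier of 27.4 kcal/mol in electronic energy above the reactant at its lowest located minimum at B3LYP/6-31G(d)//B3LYP-D3(BJ)/def2-SVP in the gas phase. The last entry is a barrier of 29.8 kcal/mol in electronic energy above the reactant at its lowest located minimum at ωB97X-D/def2-TZVP//B3LYP-D3(BJ)/def2-SVP in the gas phase.

The end points need a check of their own: what separates the two sides once carbon monoxide has gone? The calculation finds a reaction energy of 22.0 kcal/mol in electronic energy between the separate, relaxed molecules of the two sides at B3LYP-D3(BJ)/def2-SVP in the gas phase. Then comes a reaction energy of 19.3 kcal/mol in electronic energy between the separate, relaxed molecules of the two sides at B3LYP/6-31G(d)//B3LYP-D3(BJ)/def2-SVP in the gas phase. The last entry is a reaction energy of 15.9 kcal/mol in electronic energy between the separate, relaxed molecules of the two sides at ωB97X-D/def2-TZVP//B3LYP-D3(BJ)/def2-SVP in the gas phase.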